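`C[n:5]1[n:8][n:3][c:2](-c2c(F)c(F)c(F)c(F)c2F)[n:7]1`

The question: how does the exchange of the pentafluorophenyl group on C2 of `C[n:5]1[n:8][n:3][c:2](-c2c(F)c(F)c(F)c(F)c2F)[n:7]1` for the 3-cyanophenyl group of `C[n:5]1[n:8][n:3][c:2](-c2cccc(C#N)c2)[n:7]1` act on the ring-opening step of these molecules?

Each ring as drawn has five members, one carbon and four nitrogens. The methyl group sits on N5 and the aryl group sits on C2. The step, drawn for the pentafluorophenyl member, is `C[n:5]1[n:8][n:3][c:2](-c2c(F)c(F)c(F)c(F)c2F)[n:7]1>>C[N-:5][N+:7]#[C:2]c1c(F)c(F)c(F)c(F)c1F.[N:8]#[N:3]`. C2-N3 breaks and N5-N8 breaks, N8 and N3 leave as dinitrogen, and N7 stays on C2 and on N5. The varied group stands on C2, an atom that loses a bond. The five fluorines and the cyano group themselves stand on the aryl ring, and the aryl carbon bonded to C2 lies between them and the reacting atoms.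

How high is the barrier with each group? How long are C2-N3 and N5-N8 at the transition state of each member? How far have these bonds come, and where does the step end?

Now the energies. Barriers are counted from the minimum at the reactant end of the path; unless something else is named they are given in electronic energy, in the gas phase, at ωB97M-V/def2-TZVP//B3LYP-D3(BJ)/def2-SVP. For the barrier, going from the 3-cyanophenyl member to the pentafluorophenyl member lowers the barrier in electronic energy above the minimum at the reactant end of the path at ωB97M-V/def2-TZVP//B3LYP-D3(BJ)/def2-SVP in the gas phase by 2.4 kcal/mol, from 52.9 kcal/mol to 50.5 kcal/mol.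

Next come the transition states. By bond order is meant the Wiberg bond order in the IAO basis, at B3LYP-D3(BJ)/def2-SVP. The bond to look at next is C2-N3, on the carbon that carries the varied group. The pentafluorophenyl member shows a C2-N3 distance of 1.80 Å at the transition state of the pentafluorophenyl member, and the 3-cyanophenyl member shows a C2-N3 distance of 1.83 Å at the transition state of the 3-cyanophenyl member. Then N5-N8, the other bond that breaks, whose atom N5 carries the methyl group. Here the pentafluorophenyl member has an N5-N8 distance of 2.15 Å at the transition state of the pentafluorophenyl member, and the 3-cyanophenyl member has an N5-N8 distance of 2.18 Å at the transition state of the 3-cyanophenyl member.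

How evenly have the two bonds moved? The two members are about the same in the share of its change in bond order that C2-N3 has made and the share of its change in bond order that N5-N8 has made, all at the transition state. Along the path, the transition state is late in both members.

At the end of the step, the reaction energy in electronic energy between the minima at the two ends of the path at ωB97M-V/def2-TZVP//B3LYP-D3(BJ)/def2-SVP in the gas phase for the pentafluorophenyl member, 23.7 kcal/mol, is lower than that for the 3-cyanophenyl member, 28.7 kcal/mol.

One more pair of barriers stands beside these. The pentafluorophenyl member has a barrier of 42.2 kcal/mol in electronic energy above the minimum at the reactant end of the path at B3LYP-D3(BJ)/def2-SVP in the gas phase for the pentafluorophenyl member. The 3-cyanophenyl member has a barrier of 44.8 kcal/mol in electronic energy above the minimum at the reactant end of the path at B3LYP-D3(BJ)/def2-SVP in the gas phase for the 3-cyanophenyl member.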